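The bonds to make in `Fc1ccc([C:5]#[N+:9][CH2-:2])cc1.COC(=O)OC[C:1]#[CH:7]>>COC(=O)OC[C:1]1=[CH:7][CH2:2][N:9]=[C:5]1c1ccc(F)cc1` are C5-C1 and C2-C7, and the drawing has none to break outright. As drawn, from left to right, this step is a 1,3-dipolar cycloaddition of a nitrile ylide to an alkyne. The molecule on the left is the ylide, a three-atom chain of C5, N9 and C2. C5 carries a para-fluorophenyl group and shares a triple bond with N9, which has the formal plus charge. C2 is a methylene end with two hydrogens and the formal minus charge. The partner on the right is a terminal alkyne: C7 carries one hydrogen, and C1 carries a methylene group whose oxygen leads into a methyl carbonate. The pairing as drawn puts the aryl-bearing end of the ylide on the substituted alkyne carbon and the methylene end on the terminal one. C1-C7 is drawn triple in the alkyne and double in the product, and C5 and N9 share a double bond in the product. The product has a five-membered ring running C1, C7, C2, N9, C5 and back to C1, and it shows no formal charge. C2 is the one ring carbon with no double bond. The aryl group on C5 and the carbonate arm on C1 stand on neighbouring ring atoms. Every structure stays as optimised in the gas phase; a solvent model changes the energy alone; the zero of every barrier is the separated molecules; the level is B3LYP-D3(BJ)/def2-SVP throughout, and the kind of energy is electronic. For this step the calculation gives a barrier of 2.5 kcal/mol in the gas phase and of 3.5 kcal/mol in a conductor-like polarizable continuum model of acetonitrile, a shift of +1.0 kcal/mol with the change of medium. Looking at all 305 counted steps of this class, the shift of the barrier has +1.8 kcal/mol as its median and +1.1 kcal/mol to +2.6 kcal/mol as the span of eight in ten; this step is one of the counted; it lies below that span. When a further step of the class is taken up, the barrier in the conductor-like model of acetonitrile is estimated as the one in the gas phase plus 1.8 kcal/mol, plus or minus 0.8 kcal/mol, the farthest that the span runs from its median; that margin is on the change of medium alone. Taking this step as the case, 2.5 kcal/mol plus 1.8 kcal/mol is 4.3 kcal/mol; the calculation in the conductor-like model of acetonitrile gives 3.5 kcal/mol, a distance of 0.8 kcal/mol, inside the margin; without the 1.8 kcal/mol of the rule the gap is 1.0 kcal/mol; the margin goes by the span's longer side, so a step past the end that lies nearer the median may still be inside it.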